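In `CC(C)(N)[CH:5]=[O:6].[H][H]>>CC(C)(N)[CH2:5][OH:6]` the bonds to make are C5-Ha and O6-Hb, and the bond to break is Hb-Ha. The steps of its class are taken from two public data sets and computed anew: those in which the same pattern of bonds between the same elements forms, breaks and changes in order.

Now the partners, as drawn. `CC(C)(N)[CH:5]=[O:6]` is an aldehyde: C5 is the carbonyl carbon, double-bonded to O6, and it carries one hydrogen of its own plus a link to a quaternary carbon. That neighbouring carbon holds two methyl groups and an amino group, and none of these is touched in this step. The amino nitrogen is one carbon away from C5, bonded to the quaternary carbon and not to C5 itself. O6 is a terminal atom, bonded to C5 alone, with no hydrogen on it. `[H][H]` is molecular hydrogen: just Hb and Ha, held by the one bond Hb-Ha.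

Each hydrogen of that molecule ends up on a different end of the carbonyl group: Ha goes to C5, Hb goes to O6. Hb-Ha breaks. C5-O6 drops to a single bond. At the saddle point the reacting atoms C5, O6, Hb and Ha form a ring of four atoms. Two molecules come in and one comes out, with nothing split off.

The product is `CC(C)(N)[CH2:5][OH:6]`, an amino alcohol: C5 now bears two hydrogens, Ha and the one it had, and O6 is a hydroxyl oxygen bearing Hb, with C5-Ha and O6-Hb as the new bonds.

Geometries from B3LYP-D3(BJ)/def2-SVP; on them electronic energies in the gas phase, barriers from the separated molecules. -2.0 kcal/mol: by so much this step's barrier moves from B3LYP/def2-SVP, 66.1 kcal/mol, to B3LYP-D3(BJ)/def2-SVP, 64.1 kcal/mol. Its class, 44 steps computed alike, has a median of -2.2 kcal/mol for that change, with eight of ten from -2.7 kcal/mol to -1.7 kcal/mol: this step lies inside that span. A next step of this class computed alike: its barrier at B3LYP/def2-SVP plus the class's median, give or take 0.5 kcal/mol, is what to expect at B3LYP-D3(BJ)/def2-SVP: it held in eight of ten or more of these steps. For this step the sum is 63.9 kcal/mol and the barrier at B3LYP-D3(BJ)/def2-SVP 64.1 kcal/mol: 0.2 kcal/mol apart, within the allowance; taken as it is, the barrier at B3LYP/def2-SVP misses that at B3LYP-D3(BJ)/def2-SVP by 2.0 kcal/mol; this step is one of the 44 steps counted.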